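The bonds that have to be broken in `C[C@:7]12[C@H](CC#N)C[C@H:4]([N:8]=[N:3]1)[N:2]=[N:5]2>>C[C:7]1=[N:3][N:8]=[CH:4]C[C@H]1CC#N.[N:2]#[N:5]` are C7-N5 and N2-C4. The step drawn here, read from left to right, is a retro-Diels-Alder loss of dinitrogen from the bicyclic adduct of an azine and an alkene. The reactant is a bicyclic compound with C7 and C4 as bridgeheads, joined by three bridges of two atoms each: N3 and N8 linked by a double bond, N5 and N2 linked by a double bond, and a carbon bridge. C7 carries a methyl group and C4 one hydrogen. In the carbon bridge, the methine carbon bonded to C7 carries a cyanomethyl group, and a methylene group links it to C4. The atoms N5 and N2 leave as dinitrogen, in which N5-N2 is a triple bond. The organic product is a six-membered ring of C7, N3, N8, C4 and the two bridge carbons. In this ring, C7-N3 rises to a double bond at the carbon bearing the methyl group, C4-N8 rises to a double bond at the carbon bearing one hydrogen, and N8-N3 drops to a single bond. Both barriers are electronic energies in the gas phase, counted from the reactant at its lowest located minimum, on geometries from B3LYP-D3(BJ)/def2-SVP. From M06-2X/def2-TZVP to ωB97M-V/def2-TZVP this step's barrier goes from 11.5 kcal/mol to 12.8 kcal/mol: by +1.3 kcal/mol. Among the 376 steps of its class computed alike the median move is +1.3 kcal/mol; between +1.2 kcal/mol and +1.5 kcal/mol lie eight of ten: this step lies inside that span. What carries over to a next step computed alike is the barrier at M06-2X/def2-TZVP plus the class's median, with an allowance of 0.2 kcal/mol, as an estimate of the barrier at ωB97M-V/def2-TZVP: it held in eight of ten or more of these steps. If nothing is added, this step's barrier at M06-2X/def2-TZVP is 1.3 kcal/mol off the one at ωB97M-V/def2-TZVP; once the median is added the distance is 0.0 kcal/mol (the sum: 12.8 kcal/mol): within the allowance. The 376 steps counted include this step.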